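`Fc1ccccc1[C:3]1=[C:4](C(F)(F)F)[CH2:7][C:1](=[O:8])[CH2:2]1`

Look at C2-C1 and C7-C1 in the reaction as drawn: `Fc1ccccc1[C:3]1=[C:4](C(F)(F)F)[CH2:7][C:1](=[O:8])[CH2:2]1>>[O+:8]#[C-:1].Fc1ccccc1[C:3](=[CH2:2])[C:4](C(F)(F)F)=[CH2:7]`. These are the two bonds that have to break, and the drawing shows no new bond between atoms that were apart. The step drawn here, read from left to right, is a cheletropic loss of carbon monoxide from a cyclic ketone to a diene.

What are you starting from? The reactant is a ring of five carbons: C1, C2, C3, C4 and C7. C1 is the ketone carbon, with a double bond to O8, and its two ring neighbours, C2 and C7, are methylene groups. Across the ring from C1 lies the double bond C3-C4. C3 bears an ortho-fluorophenyl group, and C4 bears a trifluoromethyl group.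

What leaves the ring? C1 goes with O8 as carbon monoxide, drawn with a triple bond between the two atoms, a formal negative charge on C1 and a formal positive charge on O8. One molecule on the left has become two on the right.

And what becomes of the remaining four ring carbons? They now form an open chain. C2-C3 rises to a double bond, C4-C7 rises to a double bond, and C3-C4 drops to a single bond. C2 and C7 are now methylene ends, each bonded to one carbon, and the ring is gone.

Electronic energies in the gas phase, barriers from the reactant at its lowest located minimum; both levels on geometries from B3LYP-D3(BJ)/def2-SVP. At B3LYP-D3(BJ)/def2-SVP this step's barrier is 55.6 kcal/mol, at B3LYP-D3(BJ)/def2-TZVP 52.1 kcal/mol: a move by -3.5 kcal/mol. In its class, 386 steps computed alike, the same change comes to -3.5 kcal/mol in the median and to between -4.0 kcal/mol and -2.7 kcal/mol in eight of ten: this step lies inside that span. The barrier at B3LYP-D3(BJ)/def2-TZVP of a next step computed alike is estimated by its barrier at B3LYP-D3(BJ)/def2-SVP with the class's median added, give or take 0.8 kcal/mol: in the class itself that held for eight of ten or more of the steps. Taken as it is, this step's barrier at B3LYP-D3(BJ)/def2-SVP misses the one at B3LYP-D3(BJ)/def2-TZVP by 3.5 kcal/mol; adding the median gives 52.1 kcal/mol and leaves 0.0 kcal/mol: within the allowance. This step belongs to the 386 steps counted.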